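What barrier does this step have, and what allowance do I carry to a next step of its class?

Look at which groups sit on the reacting atoms in the drawing: `N#Cc1ccc([N+:8]([CH-:3][CH:9]=[CH2:1])=[CH2:2])cc1>>N#Cc1ccc([N:8]2[CH:3]=[CH:9][CH2:1][CH2:2]2)cc1`.

As drawn, from left to right, this step is a 1,5-electrocyclisation of a C-vinyl azomethine ylide.

On the left, N8 carries a formal positive charge and three substituents. One is a benzene ring with a cyano group para to N8. One is C2, a methylene end joined to N8 by a double bond. The third is C3, joined to N8 by a single bond. C3 carries the formal negative charge and one hydrogen. Next along the chain stands C9, which bears one hydrogen and is double-bonded to C1, the other methylene end. Read the atoms in a row and you have C2, N8, C3, C9, C1, with a methylene carbon at each end. Those two end carbons bear hydrogens alone. The benzene ring and its cyano group stand on N8, the middle atom of the row's left part, and on no reacting carbon.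

Now the changes, bond by bond. C2-C1 forms, a new bond between the two methylene ends. N8-C2 drops to a single bond. C9-C1 drops to a single bond. C3-C9 rises to a double bond. One bond forms, none breaks, and the other three change their order.

The product `N#Cc1ccc([N:8]2[CH:3]=[CH:9][CH2:1][CH2:2]2)cc1` carries a new five-membered ring closed through N8, C3, C9, C1 and C2. C1 and C2 are now ring methylene carbons joined to each other, C3 and C9 each bear one hydrogen and share the ring's double bond, and N8 bears the benzene ring with both formal charges gone.

Barriers from the reactant at its lowest located minimum, in electronic energy, in the gas phase, on geometries optimised at B3LYP-D3(BJ)/def2-SVP.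

8.3 kcal/mol at B3LYP-D3(BJ)/def2-SVP, 8.7 kcal/mol at B3LYP-D3(BJ)/def2-TZVP: this step's barrier moves by +0.4 kcal/mol between the two.

Eight of ten of the 93 steps of its class computed alike show a move between +0.3 kcal/mol and +1.0 kcal/mol, with a median of +0.5 kcal/mol: this step lies inside that span.

A small median move, +0.5 kcal/mol: what counts on a next step of this class computed alike is the allowance, 0.5 kcal/mol around the barrier at B3LYP-D3(BJ)/def2-SVP with the median added: it held in eight of ten or more of these steps.

For this step too the sum came within the allowance: 8.8 kcal/mol, 0.1 kcal/mol from its barrier at B3LYP-D3(BJ)/def2-TZVP; without the median added the miss is 0.4 kcal/mol; this step is itself among the 93 steps counted.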